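In the diene `[CH2:7]=[CH:5][C:4](=[CH2:3])Cl` a chlorine atom sits on C4, one of the two inner carbons, while the other inner carbon C5 and the two methylene ends C3 and C7 carry only hydrogen. In the alkene `[CH2:1]=[CH:2]C(=O)N(C)C` the dimethylamide group is attached through its carbonyl carbon to C2, and C1 is an unsubstituted methylene end. The labelled reaction is `Cl[C:4]([CH:5]=[CH2:7])=[CH2:3].CN(C)C(=O)[CH:2]=[CH2:1]>>CN(C)C(=O)[C@@H:2]1[CH2:7][CH:5]=[C:4](Cl)[CH2:3][CH2:1]1`. Two new bonds are drawn in the product: C7-C2 forms and C3-C1 forms, so the amide-bearing carbon is joined to the diene end that lies away from the chlorine. The bond C5-C4 rises to a double bond. Each of the three original double bonds gives way: C7-C5 drops to a single bond, C4-C3 drops to a single bond, and C2-C1 drops to a single bond. The product `CN(C)C(=O)[C@@H:2]1[CH2:7][CH:5]=[C:4](Cl)[CH2:3][CH2:1]1` is a cyclohexene with chlorine on its double bond and a stereocentre at C2. At the saddle point the reacting atoms form a ring of six atoms; the arrangement is endo and the diene is s-cis.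

The saddle point and the minima on both sides were optimised at B3LYP-D3(BJ)/def2-SVP in the gas phase, and the other levels are single points on those geometries. How high is the barrier, and how does the number move when the level is changed? A convention is needed here: barriers are counted from the separated molecules; unless something else is named they are given in electronic energy, in the gas phase, at B3LYP-D3(BJ)/def2-SVP.

The shifts come before the barriers themselves. The calculation gives that, in electronic energy in the gas phase, the change from B3LYP-D3(BJ)/def2-SVP to M06-2X/def2-SVP//B3LYP-D3(BJ)/def2-SVP raises the barrier, counted from the separated molecules, by 3.6 kcal/mol. With the triple-zeta basis set on the same geometries, in electronic energy in the gas phase, the change from B3LYP-D3(BJ)/def2-SVP to M06-2X/def2-TZVP//B3LYP-D3(BJ)/def2-SVP raises the barrier, counted from the separated molecules, by 6.1 kcal/mol. Turning to the next family of levels, in electronic energy in the gas phase, the change from B3LYP-D3(BJ)/def2-SVP to ωB97X-D/def2-SVP//B3LYP-D3(BJ)/def2-SVP raises the barrier, counted from the separated molecules, by 4.2 kcal/mol. For the remaining level the calculation gives that, in electronic energy in the gas phase, the change from B3LYP-D3(BJ)/def2-SVP to ωB97M-V/def2-TZVP//B3LYP-D3(BJ)/def2-SVP raises the barrier, counted from the separated molecules, by 6.8 kcal/mol.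

What are the barriers to which these shifts lead? At the geometry's own level the calculation gives a barrier of 10.1 kcal/mol in electronic energy above the separated molecules at B3LYP-D3(BJ)/def2-SVP in the gas phase. Next the calculation gives a barrier of 13.7 kcal/mol in electronic energy above the separated molecules at M06-2X/def2-SVP//B3LYP-D3(BJ)/def2-SVP in the gas phase. Then comes, by the calculation, a barrier of 16.1 kcal/mol in electronic energy above the separated molecules at M06-2X/def2-TZVP//B3LYP-D3(BJ)/def2-SVP in the gas phase. The fourth value the calculation gives is a barrier of 14.3 kcal/mol in electronic energy above the separated molecules at ωB97X-D/def2-SVP//B3LYP-D3(BJ)/def2-SVP in the gas phase. The series closes with what the calculation gives as a barrier of 16.9 kcal/mol in electronic energy above the separated molecules at ωB97M-V/def2-TZVP//B3LYP-D3(BJ)/def2-SVP in the gas phase.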